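At the reacting atoms of `[CH:2]#[N+:7][CH2-:3].CC(C)(C)OC[C:4]#[CH:5]>>CC(C)(C)OC[C:4]1=[CH:5][CH2:3][N:7]=[CH:2]1`, plain hydrogens sit on three of the four carbons, one on C2, two on C3 and one on C5, while C4 bears a methylene group that carries the oxygen of a tert-butyl ether. As drawn, from left to right, this step is a 1,3-dipolar cycloaddition of a nitrile ylide to an alkyne. The ylide `[CH:2]#[N+:7][CH2-:3]` is a chain of three heavy atoms: C2 is triple-bonded to N7, and N7 is bonded to C3. N7 bears a formal positive charge and C3 a formal negative charge. The alkyne `CC(C)(C)OC[C:4]#[CH:5]` has its triple bond between C4 and C5, with C5 at the terminus of the chain. The product `CC(C)(C)OC[C:4]1=[CH:5][CH2:3][N:7]=[CH:2]1` holds a five-membered ring with one nitrogen atom and carries no formal charge. Two bonds form: C2-C4 joins the ylide's triple-bonded carbon to the substituted alkyne carbon, and C3-C5 joins the ylide's methylene end to the terminal alkyne carbon. No drawn bond is gone on the product side. C4-C5 drops to a double bond, and the link between N7 and C2, triple in the ylide, is drawn double in the ring.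

Reaction energies are differences between the separate, relaxed molecules of the two sides; electronic energies in the gas phase are used throughout; both levels are run on one set of geometries, from B3LYP-D3(BJ)/def2-SVP. The reaction energy of this step is -94.1 kcal/mol at B3LYP-D3(BJ)/def2-SVP, -97.0 kcal/mol at ωB97M-V/def2-TZVP; that is a shift of -2.9 kcal/mol. Over 296 counted steps of this class, the median shift is -2.9 kcal/mol and eight of ten fall between -4.5 kcal/mol and -2.2 kcal/mol; this step is among those counted and lies inside that span. With a further step of this class in hand, the reaction energy at ωB97M-V/def2-TZVP is estimated as the one at B3LYP-D3(BJ)/def2-SVP less 2.9 kcal/mol, give or take 1.6 kcal/mol, that span's farthest reach from its median; it is the shift's spread that the margin measures: how near either level comes to the true value is another matter. Worked on this step, -94.1 kcal/mol less 2.9 kcal/mol makes -97.0 kcal/mol: the value at ωB97M-V/def2-TZVP, to the tenth.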